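`C[C@:2]12C[C@@H]([N+](=O)[O-])[C@H:4]([N:9]=[N:3]1)[N:6]=[N:7]2>>C[C:2]1=[N:3][N:9]=[CH:4][C@H]([N+](=O)[O-])C1.[N:6]#[N:7]`

`C[C@@:2]12CC[C@@H:4]([N:9]=[N:3]1)[N:6]=[N:7]2>>C[C:2]1=[N:3][N:9]=[CH:4]CC1.[N:6]#[N:7]`

The pair shown is made of two reactions of a single class: each time, from left to right as drawn, a retro-Diels-Alder loss of dinitrogen from the bridged adduct of an azine and an alkene or allene.

The nitro member and the hydrogen member share one reacting skeleton, and the same bonds change in both. On the left-hand side of each stands a single bridged molecule, with C2 and C4 as its bridgeheads. C2 carries a methyl group, C4 a hydrogen, and three bridges join them: a two-carbon chain and the two nitrogen pairs N9-N3 and N7-N6. On the right-hand side of each stand two molecules: a six-membered ring with two neighbouring nitrogens in it, and dinitrogen.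

C2-N7 and N6-C4 are the two bonds that break. No pair of atoms is joined on the right-hand side that was unjoined on the left. C2-N3 and C4-N9 rise to double bonds, N9-N3 drops to a single bond, and N7-N6 becomes the triple bond of dinitrogen.

The one changed group sits on the ring carbon between C4 and the methylene carbon: a nitro group in the nitro member, a hydrogen in the hydrogen member. On both sides of each reaction that carbon is bonded directly to C4, and it stands further off from C2, with the methylene carbon between them.

Only the level changes; the reaction energies stay electronic and in the gas phase; the four numbers rest on the structures optimised at B3LYP-D3(BJ)/def2-SVP; right-hand side less left-hand side, taken between the separate, relaxed molecules of the two sides: that is either member's reaction energy; lower means further towards the negative; at 1.0 kcal/mol or less apart, two reaction energies are too close to call.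

For the reaction energy at B3LYP-D3(BJ)/def2-SVP the calculation returns -34.3 kcal/mol for the nitro member and -32.3 kcal/mol for the hydrogen member; the nitro member's reaction energy is the lower of the two, by 2.0 kcal/mol.

The reaction energies at ωB97M-V/def2-TZVP are -37.0 kcal/mol (the nitro member) and -35.4 kcal/mol (the hydrogen member); the two differ by 1.6 kcal/mol, with the nitro member the lower.

The hydrogen member's reaction energy less the nitro member's equals the energy of an exchange on paper, in which the hydrogen member's reaction runs forwards and the nitro member's backwards.

The shifts from B3LYP-D3(BJ)/def2-SVP to ωB97M-V/def2-TZVP are -2.7 kcal/mol (the nitro member) and -3.1 kcal/mol (the hydrogen member); that takes the difference from +2.0 kcal/mol to +1.6 kcal/mol: a change of 0.4 kcal/mol.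

The count for this class covers 416 pairs built from 385 reactions: a pair's difference changes by a median of 0.2 kcal/mol, against 3.1 kcal/mol for a reaction energy alone, both as sizes; in eight pairs out of ten the change is 0.5 kcal/mol or less; for the 191 pairs that can be ranked at B3LYP-D3(BJ)/def2-SVP, the ranking at ωB97M-V/def2-TZVP is the same in 168, reversed in none and too close to call in 23; the pairs counted for the class include this pair.

Given a further pair from this class, the difference at B3LYP-D3(BJ)/def2-SVP is kept as the estimate at ωB97M-V/def2-TZVP, with 0.5 kcal/mol either way covering eight cases out of ten; in 168 of the 191 ranked pairs the lower member stays the same; a difference changes by 0.2 kcal/mol in the median, a reaction energy on its own shifts by 3.1 kcal/mol: at least twice as much; the accuracy of either level is not what these counts test.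

For this pair the rule is off by 0.4 kcal/mol, a miss within the 0.5 kcal/mol that covers eight pairs in ten; and the nitro member keeps the lower reaction energy from B3LYP-D3(BJ)/def2-SVP to ωB97M-V/def2-TZVP.

How often such an estimate holds was counted on some computed cases of the class; for further cases it may hold less often.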